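I look at the two ends of the chain in `CCOC(=O)/[CH:5]=[CH:2]/[CH:7]=[CH:9]\[CH:6]=[CH:8]/[CH:4]=[CH2:1]>>CCOC(=O)[C@@H:5]1[CH2:1]\[CH:4]=[CH:8]/[CH:6]=[CH:9]\[CH:7]=[CH:2]/1`. C5 carries the ester group. C1 is a methylene end and carries no group at all. The chain runs C1, C4, C8, C6, C9, C7, C2, C5, with double bonds drawn at C1-C4, C8-C6, C9-C7 and C2-C5. The product `CCOC(=O)[C@H]1\C=C/C=C\C=C/C1` holds an eight-membered ring. The step drawn here, read from left to right, is an 8 pi electrocyclic ring closure of an octatetraene. The overall barrier would be counted from the lowest conformer of the tetraene; the reactant end of the computed path is a coiled form of the chain that lies above that conformer, so the small height over that end is not the overall barrier of the reaction.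

Now the bonds. One bond forms: C1-C5. C1-C4, C8-C6, C9-C7 and C2-C5 each drop to a single bond. C4-C8, C6-C9 and C7-C2 each rise to a double bond. I have three questions. How long is the new bond at the saddle point? How far has each bond moved there? How high is the climb?

I take the length. The optimised structure holds the two ends at a C1-C5 distance of 2.32 Å at the transition state, and the closed ring has a C1-C5 distance of 1.54 Å at the product end of the path.

Next I need bond orders. Charges are IAO charges and bond orders are Wiberg bond orders in the IAO basis, at B3LYP-D3(BJ)/def2-SVP. C1-C5 stands at 25% of its change in bond order at the transition state, with C1-C5 with a bond order of 0.29. The saddle point is early.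

What about the two double bonds at the ends of the chain? I find C1-C4 with a bond order of 1.54 at the transition state and C2-C5 with a bond order of 1.46. The inner pair comes next, with C8-C6 with a bond order of 1.48 and C9-C7 with a bond order of 1.47. And the bonds drawn double in the ring? Here I have C4-C8 with a bond order of 1.35, C6-C9 with a bond order of 1.36 and C7-C2 with a bond order of 1.38.

What happens to the charge on the carbon with the ester group? I read -0.17 e on C5 at the reactant end of the path and -0.16 e on C5 at the transition state. The methylene end has -0.25 e on C1 at the reactant end of the path and -0.23 e on C1 at the transition state.

Now the energy. Unless the sentence names something else, read every energy as electronic energy at ωB97M-V/def2-TZVP on geometries from B3LYP-D3(BJ)/def2-SVP in the gas phase and every barrier as measured from the minimum at the reactant end of the path. The calculation gives a 4.9 kcal/mol barrier above the minimum at the reactant end of the path, in electronic energy at ωB97M-V/def2-TZVP//B3LYP-D3(BJ)/def2-SVP in the gas phase. Where does the step end? The closed ring stands at a -22.2 kcal/mol reaction energy between the minima at the two ends of the path, in electronic energy at ωB97M-V/def2-TZVP//B3LYP-D3(BJ)/def2-SVP in the gas phase.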